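Student: What actually happens, bond by bond, when these two molecules react: `C[C:6]#[CH:3].CC[S:7][OH:5]>>CC[S@:7]([C:6](C)=[CH2:3])=[O:5]`?

Tutor: Start with what the drawing gives you. In `C[C:6]#[CH:3]`, the triple bond joins C6, which bears a methyl group, to C3, which bears one hydrogen of its own. In `CC[S:7][OH:5]`, S7 bears an ethyl group and is joined to O5, and O5 carries H5. Now compare the two sides of the arrow and list the changes. C3-H5 forms, C6-S7 forms and O5-H5 breaks. So H5 passes from O5 to C3, and S7 becomes attached to C6. C3-C6 is drawn triple on the left and double on the right, and O5-S7 is drawn single on the left and double on the right. On the right, S7 holds the ethyl group, O5 and C6, while C6 still holds its methyl group and C3 holds two hydrogens, its own and the former H5. O5 is left with S7 as its only neighbour. The step drawn here, read from left to right, is a syn addition of a sulfenic acid to an alkyne over five centres, giving the vinyl sulfoxide.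

The atoms to watch are C3, C6, S7, O5 and H5, so let us follow them along the path. Energies are given in electronic energy at B3LYP-D3(BJ)/def2-SVP in the gas phase and a barrier is counted from the complex of the two partners, unless something else is named. By bond order is meant the Wiberg bond order in the IAO basis.

Look at the three bonds around H5 and S7, which are C3-H5, C6-S7 and O5-H5. In the calculation, 25% into the stretch of the path in which the bonds change, the electronic energy at B3LYP-D3(BJ)/def2-SVP in the gas phase stands at 11.6 kcal/mol above the complex of the two partners; C3-H5 is 1.73 Å long (bond order 0.13), C6-S7 is 2.59 Å long (0.15), O5-H5 is 1.01 Å long (0.73).

Where does the transition state lie? The transition state lies at 49% of the stretch of the path in which the bonds change.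

How high does the energy stand at the transition state? The climb comes out as a barrier of 16.6 kcal/mol at B3LYP-D3(BJ)/def2-SVP in the gas phase, in electronic energy, above the complex of the two partners. Beside it stands a barrier of 20.0 kcal/mol at ωB97M-V/def2-TZVP//B3LYP-D3(BJ)/def2-SVP in the gas phase, in electronic energy, above the complex of the two partners.

How far have the three bonds come at that point? At the transition state the three forming and breaking bonds stand, on average, at 41% of their change in bond order; under 40% counts as early and over 60% as late, so it is central; the per cent of the stretch measures something else, the place on the way.

Do O5-H5 and C3-H5 change one after the other, or together? Along the path O5-H5 and C3-H5 change together. At the transition state, O5-H5 and C3-H5 are about equally far along. Along the path the bonds change in one stage.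

Then look at C3-H5, C6-S7 and O5-H5 once more. 97% into the stretch of the path in which the bonds change, the electronic energy at B3LYP-D3(BJ)/def2-SVP in the gas phase stands at 9.9 kcal/mol below the complex of the two partners; C3-H5 is 1.10 Å long (bond order 0.89), C6-S7 is 2.02 Å long (0.76), O5-H5 is 1.95 Å long (0.05).

The path goes on beyond the point at 97% of that stretch: the energy there is still 7.0 kcal/mol above the minimum at the product end of the path. In the calculation the step has a -16.9 kcal/mol reaction energy at B3LYP-D3(BJ)/def2-SVP in the gas phase, in electronic energy, between the minima at the two ends of the path. Oxidised sulfur needs a larger basis than def2-SVP. On the same geometries the more reliable ωB97M-V/def2-TZVP gives this step a reaction energy of -23.9 kcal/mol.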